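You asked which ways this chlorinated ring and this aldehyde can join, and how high the barrier is on each way.

Start with the drawings. The ring is `Cl[C:7]1=[CH:3]C[CH:4]=[CH:9]1`, and the aldehyde is `c1coc(C[CH:2]=[O:1])n1`. The ring has five atoms and two double bonds, one between C7 and C3 and the other between C9 and C4. Chlorine sits on C7, right next to the terminus C3. A methylene group joins C3 to C4 on the far side, and C4 carries only a hydrogen and its neighbour C9. In the aldehyde, C2 is doubly bonded to O1 and carries one hydrogen. Its other neighbour is a methylene group that leads to a five-membered ring holding one oxygen and one nitrogen.

Read the ring as a diene with ends C3 and C4, and the two atoms C2 and O1 as its partner. Two bonds form, and at the transition state the reacting atoms form a ring of six atoms. The fork lies in which end takes which atom. On the meta paths, C3-C2 and C4-O1 form, as in `Cl[C:7]1=[CH:3]C[CH:4]=[CH:9]1.c1coc(C[CH:2]=[O:1])n1>>Cl[C:7]1=[CH:9][C@@H:4]2C[C@H:3]1[C@H:2](Cc1ncco1)[O:1]2`. On the para paths, C4-C2 and C3-O1 form, as in `Cl[C:7]1=[CH:3]C[CH:4]=[CH:9]1.c1coc(C[CH:2]=[O:1])n1>>Cl[C:7]1=[CH:9][C@H:4]2C[C@@H:3]1[O:1][C@@H:2]2Cc1ncco1`. On all of them C7-C9 rises to a double bond, while C3-C7, C9-C4 and C2-O1 each drop to a single bond. Each pairing comes as an endo path and an exo path: four rivals.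

The forecaster reasoned that the chlorine on C7 would push electron density toward the neighbouring terminus C3. It reasoned that C3 would then be the more nucleophilic end of the diene and that C2 would be the electrophilic end of the aldehyde. The forecaster expected that the matched pairing would join C3 to C2 and C4 to O1. The forecaster argued that the para paths would put oxygen on the carbon next to the chlorinated one and would suffer from mismatched polarity and lone-pair repulsion. The forecaster expected that both meta paths would lie below both para paths. The forecaster reasoned that each exo path would lie below its endo partner. It argued that C2 would offer no conjugating group to help the endo form and, mistakenly, that the methylene bridge would hinder the endo face, though that bridge in fact lies on the exo side.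

Here the level is ωB97M-V/def2-TZVP//B3LYP-D3(BJ)/def2-SVP in the gas phase, energies are told in electronic energy and a barrier is measured from the separated molecules, save where something else is named. The blind forecast that the barriers would rise in the order the exo meta path, the endo meta path, the exo para path and the endo para path does not hold: in rising order of the barrier in electronic energy above the separated molecules at ωB97M-V/def2-TZVP//B3LYP-D3(BJ)/def2-SVP in the gas phase: the endo meta path, 15.6 kcal/mol; the exo meta path, 17.7 kcal/mol, and the endo para path, 18.1 kcal/mol, about the same; the exo para path, 20.6 kcal/mol.

Now follow each path to its transition state, keeping to the two new bonds. By bond order is meant the Wiberg bond order in the IAO basis, at B3LYP-D3(BJ)/def2-SVP. The endo meta path shows 1.95 Å for C3-C2 and 2.09 Å for C4-O1 at the transition state of the endo meta path, and the two forming bonds have made 45% of their change in bond order on average. The exo para path comes to 1.96 Å for C4-C2 and 2.09 Å for C3-O1 at the transition state of the exo para path, and the two forming bonds have made 45% of their change in bond order on average. The exo meta path has 1.91 Å for C3-C2 and 2.16 Å for C4-O1 at the transition state of the exo meta path, and the two forming bonds have made 44% of their change in bond order on average. The endo para path shows 1.96 Å for C4-C2 and 2.07 Å for C3-O1 at the transition state of the endo para path, and the two forming bonds have made 45% of their change in bond order on average. The transition state is central in all four paths.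

Set the two meta paths side by side: the barrier in electronic energy above the separated molecules at ωB97M-V/def2-TZVP//B3LYP-D3(BJ)/def2-SVP in the gas phase of the endo meta path lies 2.1 kcal/mol below that of the exo meta path. The endo meta path is favoured over the exo meta path, of the paths computed. Now compare the two endo paths: the barrier in electronic energy above the separated molecules at ωB97M-V/def2-TZVP//B3LYP-D3(BJ)/def2-SVP in the gas phase of the endo para path lies 2.5 kcal/mol above that of the endo meta path. The pair that differs in both pairing and shape comes next: the barrier in electronic energy above the separated molecules at ωB97M-V/def2-TZVP//B3LYP-D3(BJ)/def2-SVP in the gas phase of the endo meta path lies 5.0 kcal/mol below that of the exo para path.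

What sets the transition states apart? Take the balance between the two new bonds. In rising order of the synchronicity at the transition state: the exo meta path, 0.73; the endo meta path, 0.79, and the exo para path, 0.80, and the endo para path, 0.81, about the same. Within each path the two bonds can also be told apart. At the transition state of the endo meta path, C3-C2 is further along than C4-O1, and at the transition state of the exo meta path, C4-O1 is less advanced than C3-C2. On the para side, at the transition state of the exo para path, C4-C2 is further along than C3-O1, and at the transition state of the endo para path, C3-O1 is less advanced than C4-C2.

And the products? In rising order of the reaction energy in electronic energy between the separate, relaxed molecules of the two sides at ωB97M-V/def2-TZVP//B3LYP-D3(BJ)/def2-SVP in the gas phase: the endo meta path, -15.9 kcal/mol; the endo para path, -14.7 kcal/mol, and the exo meta path, -14.4 kcal/mol, and the exo para path, -13.8 kcal/mol, about the same.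

A second set of barriers comes with the geometries: first an 11.3 kcal/mol barrier in electronic energy above the separated molecules at B3LYP-D3(BJ)/def2-SVP in the gas phase on the endo meta path, then a 13.3 kcal/mol barrier in electronic energy above the separated molecules at B3LYP-D3(BJ)/def2-SVP in the gas phase on the exo meta path. Beside them stand a 14.1 kcal/mol barrier in electronic energy above the separated molecules at B3LYP-D3(BJ)/def2-SVP in the gas phase on the endo para path and a 16.6 kcal/mol barrier in electronic energy above the separated molecules at B3LYP-D3(BJ)/def2-SVP in the gas phase on the exo para path.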